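Which bonds change when this amine shifts a hydrogen from carbon to nitrogen, and how high is the barrier of that step?

Let us take it patiently and read the groups off the drawing: in `C[N:3](CC#N)[CH3:5]>>C[NH+:3](CC#N)[CH2-:5]` the reacting nitrogen N3 carries a methyl group, a cyanomethyl group and the carbon C5, itself the carbon of a second methyl group. This step is classed by the bonds that change in it: a hydrogen-nitrogen bond forms and a carbon-hydrogen bond breaks; the other members are steps that start from one molecule, taken from two public data sets and computed anew, that share this pattern. Of a structure only the changing bonds, and which of them have an atom in common, decide on membership; 9 non-hydrogen atoms is the largest member's size.

The reactant is a single neutral molecule, a tertiary amine named (dimethylamino)acetonitrile. N3 has three carbon neighbours, with no hydrogen and no formal charge on it. The cyano group stands on the methylene carbon of the cyanomethyl group, and that methylene carbon is bonded directly to N3. C5 has N3 and three hydrogens as its neighbours, and H5 is one of those three hydrogens. C5 and N3 are directly bonded, so the two changing bonds join H5 to neighbouring atoms. C5-H5 breaks, and N3-H5 forms. Nothing else is drawn on either side of the arrow, one molecule on the left and one on the right. The product carries one new bond, N3-H5, and a pair of opposite formal charges on neighbouring atoms. N3 now bears the former H5 and a formal positive charge, with four bonds around it. C5 is now a methylene carbon with two hydrogens and a formal negative charge.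

B3LYP-D3(BJ)/def2-SVP for energies, geometries and harmonic frequencies alike, an ideal gas at 298.15 K and 1 atm; in this class one molecule passes through the saddle point, and barriers count from the minimum at the reactant end of the path. To reach a free energy of activation the electronic barrier is corrected for zero-point energy, for thermal enthalpy and, through minus the temperature times its change, for entropy. In electronic energy the barrier is 83.6 kcal/mol, in free energy 80.0 kcal/mol: this step's correction comes to -3.6 kcal/mol. -0.3 kcal/mol is the entropy term by itself: translation and nearly all rotation of the single molecule carry through to the saddle point unchanged. Among 197 steps of this class the correction runs from -4.4 kcal/mol to -3.0 kcal/mol in four cases of five, with -3.7 kcal/mol as its median; the step told here lies inside that range. For a further step of the class: its electronic barrier less 3.7 kcal/mol, margin 0.7 kcal/mol: enough in at least four of five counted steps. Checked on this step itself: 79.9 kcal/mol from the rule, 80.0 kcal/mol from the calculation, a distance of 0.1 kcal/mol, inside the margin.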